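What could the forecaster see, and what was hidden? It had the drawn structures, the bonds that change, the level and the medium; it had no energy, no length and no bond order from the calculation. The reaction is `Cl[C:4]#[N+:2][O-:8].CS[CH:1]=[CH2:9]>>CS[C@H:1]1[O:8][N:2]=[C:4](Cl)[CH2:9]1`. To fix the names, partner A is `[O-:8][N+:2]#[C:4]Cl`, which bears N2, C4 and O8, and partner B is `[CH2:9]=[CH:1]SC`, which bears C1 and C9. As drawn, C4-C9 forms and O8-C1 forms, and the product holds a ring of five atoms with the methylthio group on C1 and chlorine on C4.

The forecaster reasoned that the methylthio group would push the weight of the alkene's highest occupied orbital onto C9. It reasoned that chlorine would make C4 the receiving end of the other molecule's lowest empty orbital. The C4-C9 contact was therefore expected to be the shorter of the two at the saddle point. The forecaster thought that sulfur and chlorine would both ease the climb, while bending the linear molecule should cost energy and keep the barrier from vanishing. An early transition state was expected, since the forecaster judged the reaction to be strongly exothermic and the forming bonds to be long.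

What has to be known before anything else is said? Whether there is one saddle point of the right kind. The optimised structure has a single imaginary frequency of 333i cm-1, and the path runs in one stage.

How long is the carbon-carbon contact there? The saddle point shows C4-C9 at 2.26 Å at the transition state. On this distance, the forecast of 2.20 Å for C4-C9 was 0.06 Å too short, which counts as a hit.

And the carbon-oxygen contact? In the same structure one finds O8-C1 at 2.67 Å. The forecast of 2.52 Å for O8-C1 was 0.15 Å too short, which counts as a hit.

A length alone does not say how much bonding is present, and a definition is needed: bond orders are Wiberg bond orders in the IAO basis, at B3LYP-D3(BJ)/def2-SVP. With that settled, C4-C9 stands at 25% of its change in bond order at the transition state, and O8-C1 stands at 14% of its change in bond order. As a single figure, on average the two forming bonds stand at 19% of their change in bond order. Where on the path does the saddle point then stand? The blind forecast that the transition state would be early holds: this is an early transition state.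

What does it cost to bring the two molecules into shape? An energy needs its convention stated: the level is ωB97M-V/def2-TZVP//B3LYP-D3(BJ)/def2-SVP in the gas phase and the energies are given in electronic energy, unless something else is named; a barrier is counted from the complex of the two partners. Bending one molecule takes 10.9 kcal/mol of electronic energy to distort partner A into its transition-state shape at B3LYP-D3(BJ)/def2-SVP in the gas phase. The other molecule takes 2.0 kcal/mol of electronic energy to distort partner B into its transition-state shape at B3LYP-D3(BJ)/def2-SVP in the gas phase.

How high is the climb, and how much does the answer depend on the method? The methods can be set side by side: on the geometries optimised at B3LYP-D3(BJ)/def2-SVP, the saddle point's and those of the minima on both sides, the barrier in electronic energy above the complex of the two partners in the gas phase comes to 8.3 kcal/mol at B3LYP-D3(BJ)/def2-SVP, 5.6 kcal/mol at B3LYP-D3(BJ)/6-31G(d), 11.5 kcal/mol at M06-2X/6-311+G(d,p), 12.1 kcal/mol at ωB97X-D/def2-TZVP and 11.7 kcal/mol at ωB97M-V/def2-TZVP. For the barrier itself, the blind forecast of 10.5 kcal/mol for the barrier in electronic energy above the complex of the two partners at ωB97M-V/def2-TZVP//B3LYP-D3(BJ)/def2-SVP in the gas phase was 1.2 kcal/mol too low, which counts as a hit.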